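I look at the structures as drawn: `C[N+:2](C)([CH2:8][CH3:3])[CH-:4][c:7]1ccc(Br)cc1>>[CH2:3]=[CH2:8].C[N:2](C)[CH2:4][c:7]1ccc(Br)cc1`. N2 carries two methyl groups, the ethyl group through C8, and C4. N2 bears a formal positive charge. C4 bears a formal negative charge, and it holds the bromophenyl ring through C7. C3 is the far end of the ethyl group, and H3 sits on it. So C4 and H3 belong to different arms on the same nitrogen.

Now I commit to the bonds. H3-C4 forms. H3-C3 breaks. C8-N2 breaks. C3-C8 rises to a double bond. That fixes the products: ethylene and a neutral amine.

The step drawn here, read from left to right, is an alpha',beta elimination of a free ammonium ylide over five centres, the ylide carbon taking the beta hydrogen, giving an alkene and a tertiary amine.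

What would one expect from the structures alone? The forecaster reasoned that the ring and its bromine would draw negative charge away from C4. It thought this would make C4 a reluctant acceptor of hydrogen and raise the barrier. On the other side, the forecaster reasoned that the cationic nitrogen would acidify H3. It expected the geometry to keep the reacting atoms close. It judged that these effects would balance.

I turn to the energy of the whole step. The forecaster reasoned that a charge-separated reactant would be intrinsically high in energy. It expected two closed-shell neutral products to remove that cost. It thought a new carbon-carbon pi bond and a strong carbon-hydrogen bond should outweigh the weak carbon-nitrogen bond and the lost carbon-hydrogen bond. It concluded that the step should be strongly favourable.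

Now I need real numbers. The level is ωB97M-V/def2-TZVP//B3LYP-D3(BJ)/def2-SVP in the gas phase and the energies are given in electronic energy, unless something else is named; a barrier is counted from the reactant at its lowest located minimum.

For this saddle point, the calculation finds a barrier in electronic energy above the reactant at its lowest located minimum at ωB97M-V/def2-TZVP//B3LYP-D3(BJ)/def2-SVP in the gas phase that comes to 19.0 kcal/mol. The blind forecast of 25.0 kcal/mol for the barrier in electronic energy above the reactant at its lowest located minimum at ωB97M-V/def2-TZVP//B3LYP-D3(BJ)/def2-SVP in the gas phase lies 6.0 kcal/mol over the calculated value.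

I keep the same geometries and change only the level. The barrier in electronic energy above the reactant at its lowest located minimum in the gas phase, always with the saddle point and the minima on both sides as optimised at B3LYP-D3(BJ)/def2-SVP, comes to 9.2 kcal/mol at B3LYP-D3(BJ)/def2-SVP, 18.5 kcal/mol at M06-2X/def2-TZVP, 11.9 kcal/mol at PBE0-D3(BJ)/def2-SVP, 13.0 kcal/mol at PBE0-D3(BJ)/def2-TZVP and 19.0 kcal/mol at ωB97M-V/def2-TZVP.

I take the shifts one at a time, starting from the level of the geometries. In electronic energy in the gas phase, the change from B3LYP-D3(BJ)/def2-SVP to PBE0-D3(BJ)/def2-SVP//B3LYP-D3(BJ)/def2-SVP raises the barrier, counted from the reactant at its lowest located minimum, by 2.7 kcal/mol. Next, in electronic energy in the gas phase, the change from B3LYP-D3(BJ)/def2-SVP to PBE0-D3(BJ)/def2-TZVP//B3LYP-D3(BJ)/def2-SVP raises the barrier, counted from the reactant at its lowest located minimum, by 3.8 kcal/mol. Then the last one: in electronic energy in the gas phase, the change from B3LYP-D3(BJ)/def2-SVP to M06-2X/def2-TZVP//B3LYP-D3(BJ)/def2-SVP raises the barrier, counted from the reactant at its lowest located minimum, by 9.3 kcal/mol.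

That settles the climb. Now I go to where the step leads.

The path has a reaction energy of -30.5 kcal/mol in electronic energy between the minima at the two ends of the path at B3LYP-D3(BJ)/def2-SVP in the gas phase.

The step has a reaction energy of -31.4 kcal/mol in electronic energy between the minima at the two ends of the path at ωB97M-V/def2-TZVP//B3LYP-D3(BJ)/def2-SVP in the gas phase.

I note a reaction energy of -27.9 kcal/mol in electronic energy between the separate, relaxed molecules of the two sides at ωB97M-V/def2-TZVP//B3LYP-D3(BJ)/def2-SVP in the gas phase.

The blind forecast of -35.0 kcal/mol for the reaction energy in electronic energy between the separate, relaxed molecules of the two sides at ωB97M-V/def2-TZVP//B3LYP-D3(BJ)/def2-SVP in the gas phase lies 7.1 kcal/mol under the calculated value.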